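Which bonds have to be made, and which drawn bonds change, in `CCOC(=O)[C:1]#[N+:8][O-:4].CC[C:5]#[C:6]C>>CCOC(=O)[c:1]1[n:8][o:4][c:5](CC)[c:6]1C`?

As drawn, from left to right, this step is a 1,3-dipolar cycloaddition of a nitrile oxide to an alkyne.

The two bonds to be made are C1-C6 and O4-C5; the drawing shows no bond breaking outright. The nitrile oxide `CCOC(=O)[C:1]#[N+:8][O-:4]` supplies the chain of C1, N8 and O4. C1 is triple-bonded to N8, which carries the formal positive charge, and N8 is singly bonded to O4, which carries the formal negative charge. C1 also bears an ethyl ester group, attached through its carbonyl carbon. The alkyne `C[C:6]#[C:5]CC` supplies C5 and C6, joined by a triple bond. C5, the partner of O4, bears an ethyl group, and C6, the partner of C1, bears a methyl group. The product `CCOC(=O)[c:1]1[n:8][o:4][c:5](CC)[c:6]1C` has a five-membered ring made up of C1, N8, O4, C5 and C6, in which C1-N8 and C6-C5 are ring bonds in place of triple bonds, and N8 and O4 carry no formal charge.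

The level is B3LYP-D3(BJ)/def2-SVP throughout, and the kind of energy is electronic; the structures are the gas-phase ones throughout, and a solvent model is laid on them in single-point calculations; as its zero a barrier has the separated molecules. This step's barrier is 10.7 kcal/mol in the gas phase and 13.2 kcal/mol in a conductor-like polarizable continuum model of acetonitrile: a change of +2.5 kcal/mol. Among the steps counted for the class, 285 in all, eight of ten shifts lie from +1.1 kcal/mol to +2.9 kcal/mol, around a median of +2.0 kcal/mol; this step, itself counted, lies within that span. If a further step of this class is in question, add 2.0 kcal/mol to its barrier in the gas phase to estimate the one in the conductor-like model of acetonitrile; that estimate has a margin of 0.9 kcal/mol (so far does the span reach from its median); the margin tells how well the one medium's barrier can stand in for the other's, nothing on the continuum model's accuracy. With this step's own numbers the rule reads 10.7 kcal/mol plus 2.0 kcal/mol, or 12.7 kcal/mol; the calculation in the conductor-like model of acetonitrile gives 13.2 kcal/mol, so that 0.5 kcal/mol lies between the two, inside the margin; the barrier in the gas phase, left as it is, lies 2.5 kcal/mol from the value computed in the conductor-like model of acetonitrile.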